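What did the forecaster have in hand, and what was missing? It had the drawn structures, the list of bonds that change, the level and the medium. It had no length, no bond order and no energy from any calculation.

The structures themselves say this much. The reactant `C[C@H:4]([C:8]#[N:6])C[CH:1]=[O:7]` carries a cyano group and a methyl group on C4, and a methylene group links C4 to the aldehyde carbon C1. In the product `C[C:4]1=[C:8]=[N:6][C@@H:1]([OH:7])C1` a five-membered ring has closed. C1-N6 forms, O7-H4 forms, and C4-H4 breaks. As drawn, C1-O7 drops to a single bond, C4-C8 rises to a double bond, and the triple bond C8-N6 drops to a double bond. The reacting atoms form a ring of six atoms at the transition state.

From there on it was reasoning. The forecaster pictured the hydrogen passing from carbon to oxygen within one cyclic array. The forecaster argued that the triple bond would have to be bent and partly broken to take up the shifting electrons. It reasoned that cumulated double bonds confined in a small ring would make the product costly and the step strongly uphill. The forecaster concluded that the transition state should be late. The carbon-nitrogen contact was expected to be short there, and the carbon-hydrogen distance was expected to be clearly elongated. The barrier was expected to be large, and the forecaster thought the methyl group could not offset the costs.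

What has to be known first? That the stationary point is a saddle point of this motion, and which bonds move in it. The optimised structure has a single imaginary frequency of 362i cm-1. Which stretch carries that mode? In the calculation, of the stretching of the three forming and breaking bonds in the imaginary mode, C1-N6 makes up 61%, and of the stretching of the three forming and breaking bonds in the imaginary mode, C4-H4 makes up 38%.

How long is the new ring bond at that point? The saddle point shows C1-N6 at 2.01 Å at the transition state, to be set against C1-N6 at 1.54 Å at the product end of the path. On this distance, the blind forecast of 1.72 Å for C1-N6 at the transition state came out 0.29 Å too short.

Where is the hydrogen? The bond it leaves starts with C4-H4 at 1.10 Å at the reactant end of the path, and the computed geometry has C4-H4 at 2.21 Å at the transition state. The forecast of 1.42 Å for C4-H4 came out 0.79 Å too short. On the oxygen side the same geometry has O7-H4 at 1.00 Å, beside O7-H4 at 0.97 Å at the product end of the path.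

Lengths alone do not say how far a bond has changed, and a measure is needed for that: bond orders are Wiberg bond orders in the IAO basis and charges are IAO charges, at B3LYP-D3(BJ)/def2-SVP. By that measure C4-H4 has made 94% of its change in bond order at the transition state, and O7-H4 has made 90% of its change in bond order. For the ring closure, C1-N6 has made 47% of its change in bond order. What of the sequence on the way? Along the path C4-H4 and O7-H4 change together, and along the path C1-N6 lags behind C4-H4. Is there a pause between these events? Along the path the bonds change in one stage. Next comes the average: on average the three forming and breaking bonds stand at 77% of their change in bond order at the transition state. As to where the saddle point lies, the blind forecast that the transition state would be late holds: this is a late transition state.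

Does the hydrogen change its charge in transit? The analysis assigns a charge of 0.17 e on H4 at the reactant end of the path and a charge of 0.35 e on H4 at the transition state. The carbon it leaves bears a charge of -0.12 e on C4 at the reactant end of the path and a charge of -0.23 e on C4 at the transition state.

Only the energies remain, and they need a convention: barriers are counted from the minimum at the reactant end of the path; unless something else is named they are given in electronic energy, in the gas phase, at ωB97M-V/def2-TZVP//B3LYP-D3(BJ)/def2-SVP. How does the product end stand against the reactant end? The two minima are separated by an 80.0 kcal/mol reaction energy in electronic energy between the minima at the two ends of the path at ωB97M-V/def2-TZVP//B3LYP-D3(BJ)/def2-SVP in the gas phase. How high is the saddle point, and does the answer depend on the functional? One functional yields a barrier in electronic energy above the minimum at the reactant end of the path at B3LYP-D3(BJ)/def2-SVP in the gas phase that comes to 85.3 kcal/mol. A second yields a barrier in electronic energy above the minimum at the reactant end of the path at M06-2X/def2-TZVP//B3LYP-D3(BJ)/def2-SVP in the gas phase that comes to 86.9 kcal/mol. The third, the one that counts here, yields a barrier in electronic energy above the minimum at the reactant end of the path at ωB97M-V/def2-TZVP//B3LYP-D3(BJ)/def2-SVP in the gas phase that comes to 87.1 kcal/mol. Against that figure, the blind forecast of 52.0 kcal/mol for the barrier in electronic energy above the minimum at the reactant end of the path at ωB97M-V/def2-TZVP//B3LYP-D3(BJ)/def2-SVP in the gas phase came out 35.1 kcal/mol too low.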